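I have the step `CC[N@@H+:7]([O-:9])[C:5](N)=O>>CC[NH:7][O:9][C:5](N)=O`: how far does its barrier depend on the kind of calculation, and what can I allow for on a next step like it?

Start with the bonds at stake: C5-O9 forms and N7-C5 breaks. The steps classed with this one are steps that start from one molecule, taken from a public data set and computed anew; they share one pattern of bonds with it: a carbon-oxygen bond forms and a carbon-nitrogen bond breaks. The class takes in which changing bonds share an atom and leaves out all else in a structure; in size the members go up to 10 non-hydrogen atoms.

Now the structures. The reactant is an open-chain molecule, neutral overall, with formal charges on two neighbouring atoms: N7 carries the positive one and O9 the negative one. N7 bears an ethyl group, one hydrogen, O9 and C5; these are four different substituents, and N7 is drawn as a stereocentre. O9 is bonded to N7 alone. C5 is a carbonyl carbon: beyond its double bond to oxygen it bears an amino group, and its third partner is N7. C5 is the atom shared by the changing bonds, and both C5 and O9 are attached to N7, so the carbonyl carbon with its amino group passes from the nitrogen to the neighbouring oxygen. In the product the new bond is C5-O9: C5 now bears O9 in place of N7, O9 has two single bonds and carries no charge, and N7, uncharged as well, bears the ethyl group, its hydrogen and O9. The product is a carbamate whose ester oxygen is O9.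

Barriers from the minimum at the reactant end of the path, in electronic energy, in the gas phase, on geometries optimised at B3LYP-D3(BJ)/def2-SVP. -1.7 kcal/mol: by so much this step's barrier moves from B3LYP-D3(BJ)/def2-SVP, 20.5 kcal/mol, to ωB97M-V/def2-TZVP, 18.8 kcal/mol. In its class, 145 steps computed alike, the same change comes to +0.6 kcal/mol in the median and to between -2.4 kcal/mol and +2.8 kcal/mol in eight of ten: this step lies inside that span. The class's median move, +0.6 kcal/mol, is smaller than the allowance, so it is the allowance that counts; what carries over to a next step computed alike is the barrier at B3LYP-D3(BJ)/def2-SVP plus the class's median, with an allowance of 3.0 kcal/mol, as an estimate of the barrier at ωB97M-V/def2-TZVP: it held in eight of ten or more of these steps. With nothing added this step's barriers at B3LYP-D3(BJ)/def2-SVP and at ωB97M-V/def2-TZVP lie 1.7 kcal/mol apart; the sum with the median, 21.1 kcal/mol, is 2.3 kcal/mol off, within the allowance; on this step the median added makes the miss larger, not smaller. The 145 steps counted include this step.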